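The forecaster in this case could see the structures, the bonds that change, the level and the medium; it could see no number of the calculation. The reaction as drawn is `CCC[CH2:4][OH:1].COC(=O)OC[CH:7]=[O:8]>>CCC[CH:4]=[O:1].COC(=O)OC[CH2:7][OH:8]`. The step drawn here, read from left to right, is an uncatalysed transfer of two hydrogens from an alcohol to a carbonyl group. Partner A is `CCC[CH2:4][OH:1]`, which bears O1, H1, C4 and H4, and partner B is `COC(=O)OC[CH:7]=[O:8]`, which bears C7 and O8. In partner A, C4 carries O1, H4 and the propyl chain. In partner B, C7 is double-bonded to O8 and is joined through a methylene carbon to the oxygen of the methyl carbonate group. As drawn, H4-C7 and H1-O8 form, while H4-C4 and O1-H1 break. C4-O1 rises to a double bond, and C7-O8 drops to a single bond.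

The forecaster reasoned that no metal or acid would assist this transfer. It argued that the move of H4 between two carbons would need a nearly linear arrangement of C4, H4 and C7, and that the shift of H1 would have to run in concert with it. The forecaster concluded that these demands would give the step a barrier well above any catalysed version. It expected the substituents to matter only at the margins. The forecaster thought that the carbonate ester group would make C7 more willing to accept H4, and that the propyl chain would support C4 as H4 departed. The saddle point should then sit central on the path, with the transfer of H4 roughly midway. H4-C4 should be stretched at that point, and O1-H1 should be stretched but still unbroken.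

The optimised saddle point carries a single imaginary frequency of 1422i cm-1, and the path runs in one stage. The path takes the breaking carbon-hydrogen bond from H4-C4 measuring 1.11 Å at the reactant end of the path to H4-C4 measuring 1.35 Å at the transition state. The forecast of 1.38 Å for H4-C4 proved 0.03 Å too long, which counts as a hit. The hydroxyl bond goes from O1-H1 measuring 0.97 Å at the reactant end of the path to O1-H1 measuring 1.15 Å at the transition state. The forecast of 1.20 Å for O1-H1 proved 0.05 Å too long, which counts as a hit. The bond forming at C7 passes from H4-C7 measuring 1.32 Å to H4-C7 measuring 1.11 Å at the product end of the path. The bond forming at O8 passes from H1-O8 measuring 1.24 Å at the transition state to H1-O8 measuring 0.98 Å at the product end of the path.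

The bond orders are of Wiberg's kind, in the IAO basis and the charges are IAO charges, at B3LYP-D3(BJ)/def2-SVP. On the path of H4, H4-C4 has covered 53% of the way to its product bond order at the transition state, and H4-C7 has covered 51% of the way to its product bond order. On the path of H1, O1-H1 has covered 45% of the way to its product bond order, and H1-O8 has covered 45% of the way to its product bond order. The four forming and breaking bonds have made 48% of their change in bond order on average. The blind forecast that the transition state would be central holds: the saddle point is central. The two carbon-oxygen bonds show a C4-O1 bond order of 1.30 at the transition state and a C7-O8 bond order of 1.33.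

The frontier orbitals come next: the gap from the HOMO of partner B to the LUMO of partner A at B3LYP-D3(BJ)/def2-SVP, 8.7 eV, is larger than the gap from the HOMO of partner A to the LUMO of partner B at B3LYP-D3(BJ)/def2-SVP, 6.2 eV. The charge of each partner can then be read at the saddle point. Partner A has given up 0.25 e of charge at the transition state, and partner B has taken up 0.25 e of charge at the transition state.

Now the energies enter, and unless the sentence names something else, read every energy as free energy (harmonic, 1 M) at ωB97M-V/def2-TZVP on geometries from B3LYP-D3(BJ)/def2-SVP in the gas phase and every barrier as measured from the complex of the two partners. Bending the partners into their saddle-point shapes has a cost: the electronic distortion energy of partner B at B3LYP-D3(BJ)/def2-SVP in the gas phase, 16.5 kcal/mol, is smaller than that of partner A, 42.7 kcal/mol. Set against that cost stands an electronic interaction energy of -43.5 kcal/mol between the two distorted partners at the transition state at B3LYP-D3(BJ)/def2-SVP in the gas phase. The step as a whole carries a reaction energy that comes to -4.4 kcal/mol in free energy (harmonic, 1 M) between the minima at the two ends of the path at ωB97M-V/def2-TZVP//B3LYP-D3(BJ)/def2-SVP in the gas phase. The continuum media enter at this point. At B3LYP-D3(BJ)/def2-SVP, in electronic energy, the SMD (solvation model based on density) continuum model of toluene in place of the gas phase raises the barrier, counted from the separated molecules, by 1.6 kcal/mol. At B3LYP-D3(BJ)/def2-SVP, in electronic energy, the SMD (solvation model based on density) continuum model of acetonitrile in place of the gas phase raises the barrier, counted from the separated molecules, by 2.8 kcal/mol. The last question is how high the barrier stands. Level after level on the same structures (the saddle point and the minima on both sides, from B3LYP-D3(BJ)/def2-SVP), the barrier in free energy (harmonic, 1 M) above the complex of the two partners in the gas phase reads 23.4 kcal/mol at B3LYP-D3(BJ)/def2-SVP, 27.8 kcal/mol at M06-2X/6-311+G(d,p), 27.8 kcal/mol at M06-2X/6-31G(d), 22.1 kcal/mol at PBE0-D3(BJ)/def2-TZVP and 29.4 kcal/mol at ωB97M-V/def2-TZVP. The blind forecast of 37.0 kcal/mol for the barrier in free energy (harmonic, 1 M) above the complex of the two partners at ωB97M-V/def2-TZVP//B3LYP-D3(BJ)/def2-SVP in the gas phase proved 7.6 kcal/mol too high.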